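At the saddle point of this step, which of the two new bonds has come further?

The step is drawn as `N#Cc1ccc([C:4]#[N+:8][CH2-:3])cc1.C[C:7](C(F)(F)F)=[O:1]>>C[C@:7]1(C(F)(F)F)[C:4](c2ccc(C#N)cc2)=[N:8][CH2:3][O:1]1`. The step drawn here, read from left to right, is a 1,3-dipolar cycloaddition of a nitrile ylide to a carbonyl group. Partner A is `[CH2-:3][N+:8]#[C:4]c1ccc(C#N)cc1`, which bears C3, C4 and N8, and partner B is `C[C:7](=[O:1])C(F)(F)F`, which bears O1 and C7.

In partner A, C3 is a methylene end with a formal negative charge, bound to N8, which carries a formal positive charge. N8 is triple-bonded to C4, and C4 bears a benzene ring with a cyano group in the para position. In partner B, C7 carries a methyl group and a trifluoromethyl group and is double-bonded to O1. Two bonds form, C4-C7 and C3-O1, while C7-O1 drops to a single bond and C4-N8 drops to a double bond. The product holds a five-membered ring.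

How long are the new bonds at the saddle point? The optimised structure has lengths of 2.18 Å for C4-C7 and 2.35 Å for C3-O1 at the transition state. The path then ends with C4-C7 measuring 1.55 Å at the product end of the path and C3-O1 measuring 1.42 Å.

To follow the bonds along the path, by bond order is meant the Wiberg bond order in the IAO basis, by charge the IAO charge, at B3LYP-D3(BJ)/def2-SVP. How far has each new bond come? The bond order of C4-C7 at the transition state, 0.34, is larger than that of C3-O1, 0.17. C4-C7 has covered 31% of the way to its product bond order at the transition state, and C3-O1 has covered 15% of the way to its product bond order. At the transition state, C3-O1 is less advanced than C4-C7. And what of the bonds that lose order? The saddle point has a bond order of 1.59 for C7-O1 at the transition state and a bond order of 1.61 for C3-N8, which is drawn as a single bond on both sides but has partial double-bond character in the ylide. For the step as a whole, on average the two forming bonds stand at 23% of their change in bond order, and the saddle point is early.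

Which partner gives electrons? Partner A has given up 0.29 e of charge at the transition state, and partner B has taken up 0.29 e of charge at the transition state. As for the frontier orbitals, the gap from the HOMO of partner B to the LUMO of partner A at B3LYP-D3(BJ)/def2-SVP, 5.6 eV, is larger than the gap from the HOMO of partner A to the LUMO of partner B at B3LYP-D3(BJ)/def2-SVP, 4.2 eV.

Now the energies. Unless something else is named, an energy here is an electronic energy at M06-2X/def2-TZVP on geometries from B3LYP-D3(BJ)/def2-SVP in the gas phase and a barrier is counted from the separated molecules. What does it cost to bend each partner into shape? The electronic distortion energy of partner A at B3LYP-D3(BJ)/def2-SVP in the gas phase, 9.4 kcal/mol, and that of partner B, 10.1 kcal/mol, are about the same. Set against this cost, the distorted partners show an electronic interaction energy of -26.5 kcal/mol between the two distorted partners at the transition state at B3LYP-D3(BJ)/def2-SVP in the gas phase.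

How high, then, is the barrier? The calculation arrives at a barrier that comes to -3.4 kcal/mol above the separated molecules, in electronic energy at M06-2X/def2-TZVP//B3LYP-D3(BJ)/def2-SVP in the gas phase. Beside it stands a barrier that comes to 3.3 kcal/mol above the complex of the two partners, in electronic energy at M06-2X/def2-TZVP//B3LYP-D3(BJ)/def2-SVP in the gas phase. The minus sign means that the saddle point lies below the separated molecules, which first bind to a complex 6.7 kcal/mol below them.

Where does the step end? It ends with a reaction energy that comes to -62.0 kcal/mol between the separate, relaxed molecules of the two sides, in electronic energy at M06-2X/def2-TZVP//B3LYP-D3(BJ)/def2-SVP in the gas phase.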